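Note to self, the step as drawn: `COC(=O)[N:8]=[N+:3]=[N-:9].CCOC(=O)C[C:1]#[CH:7]>>CCOC(=O)C[c:1]1[n:8](C(=O)OC)[n:3][n:9][cH:7]1`. N8 of the azide carries a methoxycarbonyl group directly. C1 of the alkyne carries a methylene that leads to an ethyl ester, and C7 carries a lone hydrogen. N8-C1 and N9-C7 are the new bonds. The drawn product holds a five-membered ring of three nitrogens and two carbons.

The step drawn here, read from left to right, is a 1,3-dipolar cycloaddition of an azide to an alkyne.

The forecaster reasoned that the carbonyl on N8 would lower the vacant orbital of the azide and make the barrier smaller than for a plain alkyl azide. It expected the methylene-linked ester on C1 to act almost like a simple alkyl group. The forecaster expected a cost from putting the carbonyl and the ester-bearing methylene on adjacent ring atoms. It thought that bending the linear azide would also cost energy. The forecaster concluded that the barrier would come from balancing the help of the carbonyl against those costs. It expected a downhill step because two pi bonds would be traded for two sigma bonds and the finished ring would bring a payoff.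

Now the calculation. The setting, unless another is named: electronic energy, ωB97M-V/def2-TZVP//B3LYP-D3(BJ)/def2-SVP, the gas phase, with a barrier measured from the separated molecules.

The calculation finds a barrier that comes to 17.4 kcal/mol in electronic energy above the separated molecules at ωB97M-V/def2-TZVP//B3LYP-D3(BJ)/def2-SVP in the gas phase. The blind forecast of 21.0 kcal/mol for the barrier in electronic energy above the separated molecules at ωB97M-V/def2-TZVP//B3LYP-D3(BJ)/def2-SVP in the gas phase turned out 3.6 kcal/mol too high.

Now the kinds of energy, one at a time. Next comes a barrier that comes to 18.3 kcal/mol in electronic energy with zero-point energy above the separated molecules at ωB97M-V/def2-TZVP//B3LYP-D3(BJ)/def2-SVP in the gas phase. Thermal terms then give a barrier that comes to 17.8 kcal/mol in enthalpy above the separated molecules at ωB97M-V/def2-TZVP//B3LYP-D3(BJ)/def2-SVP in the gas phase. The saddle point then shows a barrier that comes to 31.6 kcal/mol in free energy (harmonic, 1 atm) above the separated molecules at ωB97M-V/def2-TZVP//B3LYP-D3(BJ)/def2-SVP in the gas phase. Treating the soft vibrations differently gives a barrier that comes to 32.4 kcal/mol in free energy (low modes after Grimme, 1 atm) above the separated molecules at ωB97M-V/def2-TZVP//B3LYP-D3(BJ)/def2-SVP in the gas phase.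

A standard state for dissolved species is the reference concentration, a fixed number of moles per litre, to which each free energy is referred. On that footing the calculation has a barrier that comes to 29.7 kcal/mol in free energy (harmonic, 1 M) above the separated molecules at ωB97M-V/def2-TZVP//B3LYP-D3(BJ)/def2-SVP in the gas phase. The soft vibrations, treated as before, give a barrier that comes to 30.5 kcal/mol in free energy (low modes after Grimme, 1 M) above the separated molecules at ωB97M-V/def2-TZVP//B3LYP-D3(BJ)/def2-SVP in the gas phase.

Now the levels. Level after level on the same structures (the saddle point and the minima on both sides, from B3LYP-D3(BJ)/def2-SVP), the barrier in electronic energy above the separated molecules in the gas phase reads 9.4 kcal/mol at B3LYP-D3(BJ)/def2-SVP, 14.5 kcal/mol at M06-2X/6-31G(d), 10.1 kcal/mol at PBE0-D3(BJ)/def2-SVP, 14.8 kcal/mol at ωB97X-D/def2-SVP and 17.4 kcal/mol at ωB97M-V/def2-TZVP. Taken one by one against the level of the geometry, in electronic energy in the gas phase, the change from B3LYP-D3(BJ)/def2-SVP to M06-2X/6-31G(d)//B3LYP-D3(BJ)/def2-SVP raises the barrier, counted from the separated molecules, by 5.1 kcal/mol. For the next functional, in electronic energy in the gas phase, the change from B3LYP-D3(BJ)/def2-SVP to PBE0-D3(BJ)/def2-SVP//B3LYP-D3(BJ)/def2-SVP moves the barrier, counted from the separated molecules, by 0.7 kcal/mol: the two values count as about the same. And for the third, in electronic energy in the gas phase, the change from B3LYP-D3(BJ)/def2-SVP to ωB97X-D/def2-SVP//B3LYP-D3(BJ)/def2-SVP raises the barrier, counted from the separated molecules, by 5.4 kcal/mol.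

Continuum solvent comes last: going from the gas phase to a conductor-like polarizable continuum model of acetonitrile at B3LYP-D3(BJ)/def2-SVP, in electronic energy, raises the barrier, counted from the separated molecules, by 3.9 kcal/mol. With the second model of that solvent, going from the gas phase to the SMD (solvation model based on density) continuum model of acetonitrile at B3LYP-D3(BJ)/def2-SVP, in electronic energy, raises the barrier, counted from the separated molecules, by 2.7 kcal/mol. Turning to the other solvent, going from the gas phase to a conductor-like polarizable continuum model of toluene at B3LYP-D3(BJ)/def2-SVP, in electronic energy, raises the barrier, counted from the separated molecules, by 2.2 kcal/mol. Its second model completes the set: going from the gas phase to the SMD (solvation model based on density) continuum model of toluene at B3LYP-D3(BJ)/def2-SVP, in electronic energy, moves the barrier, counted from the separated molecules, by 0.9 kcal/mol: the two values count as about the same.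

The path ends at a reaction energy of -62.5 kcal/mol in electronic energy between the minima at the two ends of the path at ωB97M-V/def2-TZVP//B3LYP-D3(BJ)/def2-SVP in the gas phase. The geometry level has a reaction energy of -60.2 kcal/mol in electronic energy between the minima at the two ends of the path at B3LYP-D3(BJ)/def2-SVP in the gas phase. The separated sides show a reaction energy of -69.9 kcal/mol in electronic energy between the separate, relaxed molecules of the two sides at ωB97M-V/def2-TZVP//B3LYP-D3(BJ)/def2-SVP in the gas phase. The blind forecast of -65.0 kcal/mol for the reaction energy in electronic energy between the separate, relaxed molecules of the two sides at ωB97M-V/def2-TZVP//B3LYP-D3(BJ)/def2-SVP in the gas phase turned out 4.9 kcal/mol too high.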